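Notes on one ring opening, straight from the drawing: `O=[C:9]1[CH:3]=[C:6](C(F)(F)F)[C@H:2]1C1OCCO1>>O=[C:9]=[CH:3]/[C:6](C(F)(F)F)=[CH:2]/C1OCCO1`. C2 carries a hydrogen and a dioxolane ring, five atoms with two oxygens, attached through the carbon that lies between those oxygens. C2 is the stereocentre of the reactant. Its ring neighbour C6 carries the trifluoromethyl group, and C3 next to that has a single hydrogen. C9 is the carbonyl carbon, with its oxygen as its one substituent. The reactant is a four-membered cyclic ketone, the ring running C9, C3, C6, C2, with a carbon-carbon double bond between C3 and C6. The product is an open chain with a ketene at one end. C9-C2 breaks, and the ring is gone. C9-C3 rises to a double bond, and C9 now bears two double bonds, one to oxygen and one to C3. C3-C6 drops to a single bond. C6-C2 rises to a double bond, and the stereocentre disappears with it: C2 is now an alkene carbon bearing its hydrogen and the dioxolane ring.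

For this reaction's class there is a card (a summary in numbers, counted over reactions of one class), made from 31 reactions that we computed ourselves; as drawn, each is an electrocyclic ring opening of a cyclobutenone to a vinylketene; all of them start from a cyclobutenone with one group or two groups at position 4 and a substituted alkyl group at position 3 or 4; for each the path counted is the one that forms the new stereogenic double bond in the (Z) form. A barrier counts from the minimum at the reactant end of the path; all energies are electronic, at ωB97M-V/def2-TZVP//B3LYP-D3(BJ)/def2-SVP in the gas phase. Eight of ten barriers of the card lie between 24.9 kcal/mol and 32.5 kcal/mol; the median is 30.5 kcal/mol. Tried on its own members, each left out in turn, the median of the others misses the calculated barrier by 3.1 kcal/mol on the mean; 45% of these estimates lie within two kcal/mol. Estimated from the other members alone, this reaction's barrier is 30.7 kcal/mol. Computed for this reaction itself, the barrier is 29.0 kcal/mol. Of the card's barriers eight in ten fill a range, and this one lies inside it. The estimate stands 1.7 kcal/mol too high, which is smaller than the 3.1 kcal/mol that the card errs by on the mean. At the saddle point, C9-C2 spans 2.09 Å to 2.18 Å over the card's middle eight tenths, is estimated at 2.12 Å and calculated at 2.09 Å.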